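In `C[C:6](=[O:8])/[C:2](N)=[CH:5]/O>>C[C:6]1=[C:2](N)[C@H:5](O)[O:8]1` the one bond to be made is C5-O8, no bond is broken outright, and three bonds change their order: C2-C5, C6-C2 and C6-O8. This step is classed by the bonds that change in it: a carbon-oxygen bond forms, a carbon-carbon single bond becomes a double bond, a carbon-carbon double bond becomes a single bond and a carbon-oxygen double bond becomes a single bond; the other members are steps that start from one molecule, taken from a public data set and computed anew, that share this pattern. Of a structure only the changing bonds, and which of them have an atom in common, decide on membership; 9 non-hydrogen atoms is the largest member's size. The reactant is an open chain. C6 is a ketone carbon: it carries a methyl group and the doubly bonded O8, and a single bond links it to C2. C2 carries an amino group and is doubly bonded to C5, which bears a hydroxyl group and one hydrogen. O8 and C5 are the two ends of the chain O8, C6, C2, C5, and the new bond joins those ends. C2-C5 drops to a single bond, C6-O8 drops to a single bond, and C6-C2 rises to a double bond. At the saddle point the reacting atoms form a ring of four atoms. The product is a four-membered cyclic ether with the C6-C2 double bond inside the ring: O8 now links C5 and C6, C6 bears the methyl group and C2 the amino group on that double bond, and C5, a stereocentre as drawn, bears O8, the hydroxyl group and one hydrogen. Electronic energies in the gas phase, barriers from the minimum at the reactant end of the path; both levels on geometries from B3LYP-D3(BJ)/def2-SVP. This step's barrier reads 43.8 kcal/mol at B3LYP/def2-SVP and 44.5 kcal/mol at B3LYP-D3(BJ)/def2-SVP, a move by +0.7 kcal/mol. For that change the class's median is +0.3 kcal/mol over 123 steps computed alike; eight of ten lie between -0.2 kcal/mol and +0.7 kcal/mol; this step lies at the upper edge of that span. The class's median move is small, +0.3 kcal/mol, so it is the allowance that counts; for a next step of this class computed alike, add the class's median to its barrier at B3LYP/def2-SVP and allow 0.5 kcal/mol either way for the barrier at B3LYP-D3(BJ)/def2-SVP: in the class itself that held for eight of ten or more of the steps. Taken as it is, this step's barrier at B3LYP/def2-SVP misses the one at B3LYP-D3(BJ)/def2-SVP by 0.7 kcal/mol; the class's median added gives a sum of 44.1 kcal/mol, 0.4 kcal/mol away: within the allowance. The 123 steps counted include this step.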